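In `C[C:9](C)([C:5]#N)[C:7](=O)[NH:8]O` the carbon C9 bears two methyl groups, the cyano group whose carbon is C5, and the carbonyl carbon C7. C7 is double-bonded to oxygen and single-bonded to the nitrogen N8, and N8 carries one hydrogen and a hydroxy group. The products are `C[C:9](C)=[C:7]=O` and `N#[C:5][NH:8]O`.

Which bonds have to change? The drawn structures say that N8-C5 forms. C9-C5 breaks, and N8-C7 breaks as well. C9-C7 rises to a double bond. The cyano group therefore moves from carbon to nitrogen, and the molecule falls into two parts. The reacting atoms C9, C5, N8 and C7 form a ring of four atoms at the transition state.

What would one expect from the structures alone? The forecaster reasoned that the cyano group could depart, leaving C9 with the shared electron pair. It reasoned that the charge left on C9 would be spread onto the neighbouring carbonyl oxygen. The forecaster therefore expected C9-C5 to loosen ahead of the making of N8-C5. The break of N8-C7 was expected to come only after the transfer, so that the path would run in two stages over one saddle point. The forecaster thought that a four-centre transfer would be costly and that the products would lie above the amide, so the barrier should be high. It reasoned that the bond changes would be largely done at the saddle point, so the transition state should be late.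

Two conventions are needed for the walk along the path. On energies: unless something else is named, an energy here is an electronic energy at B3LYP-D3(BJ)/def2-SVP in the gas phase, and a barrier is counted from the minimum at the reactant end of the path. On the bonds: the bond orders are of Wiberg's kind, in the IAO basis.

Where do the atoms stand at the start of the stretch? The things to look at are the distance from N8 to the cyano carbon and the two bonds that are to break: at 1% of the stretch of the path in which the bonds change the electronic energy at B3LYP-D3(BJ)/def2-SVP in the gas phase is 24.0 kcal/mol above the minimum at the reactant end of the path, with N8-C5 at 2.27 Å (bond order 0.05), C9-C5 at 1.47 Å (1.00), N8-C7 at 1.44 Å (1.06).

What to look at next is the top of the profile, with the same three bonds. There, at 57% of that stretch the energy is 83.1 kcal/mol, with N8-C5 at 1.50 Å (bond order 0.84), C9-C5 at 1.64 Å (0.71), N8-C7 at 2.13 Å (0.31).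

How high is the climb? For this fragmentation the calculation finds a barrier of 83.1 kcal/mol in electronic energy above the minimum at the reactant end of the path at B3LYP-D3(BJ)/def2-SVP in the gas phase. A single-point energy on the same geometry yields a barrier of 85.1 kcal/mol in electronic energy above the minimum at the reactant end of the path at ωB97M-V/def2-TZVP//B3LYP-D3(BJ)/def2-SVP in the gas phase. Set against that height, the blind forecast of 44.0 kcal/mol for the barrier in electronic energy above the minimum at the reactant end of the path at B3LYP-D3(BJ)/def2-SVP in the gas phase lies 39.1 kcal/mol under the calculated value.

Do the bonds at the cyano carbon change one after the other? N8-C5 is half changed at 39% of the stretch of the path in which the bonds change, and C9-C5 is half changed at 73% of that stretch. On the sequence: the blind forecast that C9-C5 would change before N8-C5 along the path does not hold: along the path N8-C5 changes before C9-C5.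

What of the bond to the carbonyl carbon? Along the path C9-C5 lags behind N8-C7. The forecast that N8-C7 would break only after the transfer does not hold.

How many stages does the path have? The blind forecast that the path would run in two stages does not hold: the path has a single stage.

Where on the path does the saddle point sit? As to its position, the forecast that the transition state would be late does not hold: judged by how far the bond changes have come, the transition state is central.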